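In `CC(C)(C)O[C:6](=[CH2:7])[CH2:3][Se@@:8](C)=[O:1]` selenium, Se8, carries a methyl group and the oxygen O1 and is bonded to C3. C3 is joined to C6, and C6 is double-bonded to the methylene end C7. A tert-butoxy group sits on C6. In `C[Se@@:8]([CH2:3][C:6](c1ccncc1)=[CH2:7])=[O:1]` a 4-pyridyl group takes that place, and nothing else in the molecule is changed. For the tert-butoxy member the reaction is drawn as `CC(C)(C)O[C:6](=[CH2:7])[CH2:3][Se@@:8](C)=[O:1]>>CC(C)(C)O[C:6]([CH2:7][O:1][Se:8]C)=[CH2:3]`. C7-O1 forms and C3-Se8 breaks, C6-C3 rises to a double bond and C7-C6 and Se8-O1 drop to single bonds, and the reacting atoms form a ring of five atoms at the transition state. The varied group stands on C6, an atom of that ring, and it is bonded to neither O1 nor Se8.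

The forecaster pictured the oxygen of the tert-butoxy group as conjugated with the double bond between C6 and C7, which would stabilise the reactant. It reasoned that this oxygen would donate less well at the transition state, with the double bond smeared over C3, C6 and C7. Stabilisation lost on the way to that point should add to the barrier of the tert-butoxy member. The forecaster expected the flat 4-pyridyl ring to mix with the delocalised system. It argued that the ring would also suit electrons flowing from oxygen into the allyl piece. The forecaster concluded that the 4-pyridyl member would have the lower barrier, and it guessed how wide the gap would be.

The level is ωB97M-V/def2-TZVP//B3LYP-D3(BJ)/def2-SVP in the gas phase and the energies are given in electronic energy, unless something else is named; a barrier is counted from the reactant at its lowest located minimum. The blind forecast that the 4-pyridyl member would have the lower barrier holds: the barrier in electronic energy above the reactant at its lowest located minimum at ωB97M-V/def2-TZVP//B3LYP-D3(BJ)/def2-SVP in the gas phase for the 4-pyridyl member, 16.7 kcal/mol, is lower than that for the tert-butoxy member, 23.6 kcal/mol. The blind forecast of 2.0 kcal/mol for the gap by which the 4-pyridyl member would lie below the other, both barriers taken in electronic energy above the reactant at its lowest located minimum at ωB97M-V/def2-TZVP//B3LYP-D3(BJ)/def2-SVP in the gas phase, came out 4.9 kcal/mol too small. From one member to the other, the barrier in electronic energy above the reactant at its lowest located minimum at ωB97M-V/def2-TZVP//B3LYP-D3(BJ)/def2-SVP in the gas phase of the 4-pyridyl member lies 6.9 kcal/mol below that of the tert-butoxy member. The barrier in electronic energy above the reactant at its lowest located minimum at B3LYP-D3(BJ)/def2-SVP in the gas phase for the tert-butoxy member, 13.4 kcal/mol, is higher than that for the 4-pyridyl member, 10.0 kcal/mol.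

Now the two transition states. The charges are IAO charges and the bond orders are of Wiberg's kind, in the IAO basis, at B3LYP-D3(BJ)/def2-SVP. The group on C6 stands next to C7, and the new bond to O1 is the one to ask about at that end. C7-O1 at the transition state of the 4-pyridyl member, 2.08 Å, is shorter than that bond at the transition state of the tert-butoxy member, 2.16 Å. C3 is also a neighbour of C6, and the bond to look at there is C3-Se8. C3-Se8 at the transition state of the 4-pyridyl member, 2.45 Å, is shorter than that bond at the transition state of the tert-butoxy member, 2.56 Å. C3-Se8 is further along than C7-O1 at the transition state of the tert-butoxy member. On the position of each saddle point along the path, the transition state of the tert-butoxy member is central, and the transition state of the 4-pyridyl member is early.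

The step ends at the two products, `C=C(CO[Se]C)OC(C)(C)C` and `C=C(CO[Se]C)c1ccncc1`. The reaction energy in electronic energy between the separate, relaxed molecules of the two sides at ωB97M-V/def2-TZVP//B3LYP-D3(BJ)/def2-SVP in the gas phase for the tert-butoxy member, -12.8 kcal/mol, is higher than that for the 4-pyridyl member, -14.1 kcal/mol.

Among the charges of the ring atoms, the two members are about the same in the charge on C3 and the charge on O1, all at the transition state. Selenium is the next atom to look at: the charge on Se8 at the transition state of the tert-butoxy member, 0.73 e, is more negative than that at the transition state of the 4-pyridyl member, 0.78 e. The remaining atom is C7. The charge on C7 at the transition state of the 4-pyridyl member, -0.16 e, is more positive than that at the transition state of the tert-butoxy member, -0.21 e. How does the charge on C7 go with the barrier in this pair?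

In this pair the lower barrier in electronic energy above the reactant at its lowest located minimum at ωB97M-V/def2-TZVP//B3LYP-D3(BJ)/def2-SVP in the gas phase goes with the less negative charge on C7 at the transition state.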